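Which groups sit on the reacting atoms of `CC[C:5](C)=[N+:2]=[N-:4].C[C:9](C)=[S:3]>>CC[C@@:5]1(C)[N:2]=[N:4][C:9](C)(C)[S:3]1`? C5 carries a methyl group and an ethyl group, and it is double-bonded to N2, which is double-bonded in turn to the terminal nitrogen N4. C9 carries two methyl groups and is double-bonded to S3. N2 bears a formal positive charge and N4 a formal negative charge. As drawn, from left to right, this step is a 1,3-dipolar cycloaddition of a diazo compound to a thiocarbonyl group.

What stands on each side? The left side has two separate molecules: a diazo compound whose carbon C5 lies within a chain of four carbons, and a thiocarbonyl compound of three carbons with C9 in the middle. The right side has one molecule, a ring of five atoms made up of one sulfur, two carbons and two nitrogens, all drawn without formal charges.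

Which bonds are new, and which are gone? Two bonds form: C5-S3 closes between the diazo carbon and the sulfur, and N4-C9 closes between the terminal nitrogen and the thiocarbonyl carbon. C5-N2 drops to a single bond, and S3-C9 drops to a single bond. No bond breaks outright.

What do the two ring carbons carry in the product? C5 now bears four different groups, methyl, ethyl, S3 and N2, and it is drawn with a defined configuration. C9 bears two methyl groups, S3 and N4.

Each reaction energy is taken between the separate, relaxed molecules of the two sides; all energies are electronic energies in the gas phase; only the level of the energy changes: the geometries are those of B3LYP-D3(BJ)/def2-SVP. This step's reaction energy reads -25.6 kcal/mol at B3LYP/def2-SVP and -35.4 kcal/mol at B3LYP-D3(BJ)/def2-SVP: a shift of -9.8 kcal/mol. Among the 71 steps counted for this class, the median shift is -8.1 kcal/mol and eight of ten fall between -9.5 kcal/mol and -6.2 kcal/mol; among those counted, this step lies under that span. Given a further step of the class, its reaction energy at B3LYP/def2-SVP less 8.1 kcal/mol stands for the one at B3LYP-D3(BJ)/def2-SVP; the margin is 1.9 kcal/mol, that span's farthest reach from its median; that margin is on the change of level alone. Applied to this step, the rule turns -25.6 kcal/mol into -33.7 kcal/mol (less 8.1 kcal/mol), against -35.4 kcal/mol at B3LYP-D3(BJ)/def2-SVP, a gap of 1.7 kcal/mol, inside the margin; a step beyond the span's end nearer the median can still lie inside the margin, which is the span's longer side.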